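A forecaster starting on this step could see the drawn structures, the bonds that change, the level and the medium; it could see no number of the calculation. The step as drawn is `CC(C)(C)[N+:4](=[CH2:9])[O-:3].c1csc([C:8]#[CH:7])c1>>CC(C)(C)[N:4]1[CH2:9][C:8](c2cccs2)=[CH:7][O:3]1`. The step drawn here, read from left to right, is a 1,3-dipolar cycloaddition of a nitrone to an alkyne. Partner A is `[CH2:9]=[N+:4]([O-:3])C(C)(C)C`, which bears O3, N4 and C9, and partner B is `[CH:7]#[C:8]c1cccs1`, which bears C7 and C8. In partner A the nitrogen N4 carries a tert-butyl group and a formal positive charge, with a double bond to the methylene carbon C9 and a single bond to O3, which carries a formal negative charge. In partner B a triple bond joins the terminal carbon C7, which bears a hydrogen, to C8, which bears the thienyl ring. Two bonds form, C9-C8 and O3-C7, and they close a five-membered ring of N4, C9, C8, C7 and O3. C9-N4 drops to a single bond, and in the product C8 and C7 are joined by a double bond. The thienyl ring thus sits on the ring carbon next to C9, and O3 is attached to the carbon that bears the hydrogen.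

The forecaster reasoned that sending C9 to the thienyl-bearing C8 would carry an extra cost. It thought that the thienyl ring would also lower the reactivity of the alkyne toward the dipole. It reasoned that a bimolecular step would pay for lost translational and rotational freedom as well. The forecaster concluded that the climb should be that of an ordinary cycloaddition made somewhat harder. For the geometry, the forecaster reasoned that the thienyl group could delocalize charge at C8. It expected C9-C8 to be the more advanced of the two forming bonds, with O3-C7 slightly longer. The forecaster judged that both distances would remain distant from their final values and that the alkyne would be only partly bent. It concluded that the transition state should stand at a central position along the path.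

Throughout what comes next, energies are given in free energy (harmonic, 1 atm) at ωB97M-V/def2-TZVP//B3LYP-D3(BJ)/def2-SVP in the gas phase and a barrier is counted from the separated molecules, unless something else is named. The first thing to look at is how the frontier orbitals of the two molecules lie. Partner A has the HOMO of partner A at -6.0 eV at B3LYP-D3(BJ)/def2-SVP and the LUMO of partner A at -0.6 eV at B3LYP-D3(BJ)/def2-SVP. Partner B has the HOMO of partner B at -6.3 eV at B3LYP-D3(BJ)/def2-SVP and the LUMO of partner B at -1.3 eV at B3LYP-D3(BJ)/def2-SVP. Across the two molecules, the gap from the HOMO of partner A to the LUMO of partner B at B3LYP-D3(BJ)/def2-SVP, 4.8 eV, is smaller than the gap from the HOMO of partner B to the LUMO of partner A at B3LYP-D3(BJ)/def2-SVP, 5.7 eV. Both partners pay to reach the shape of the saddle point. The electronic distortion energy of partner A at B3LYP-D3(BJ)/def2-SVP in the gas phase, 10.9 kcal/mol, is smaller than that of partner B, 12.7 kcal/mol. The 10.9 kcal/mol of electronic energy to distort partner A, the 12.7 kcal/mol of electronic energy to distort partner B and the electronic interaction energy of -16.2 kcal/mol between them add up to the barrier of 7.4 kcal/mol in electronic energy above the separated molecules at B3LYP-D3(BJ)/def2-SVP in the gas phase. For the step as a whole, the calculation gives a barrier that comes to 26.4 kcal/mol above the separated molecules, in free energy (harmonic, 1 atm) at ωB97M-V/def2-TZVP//B3LYP-D3(BJ)/def2-SVP in the gas phase. The blind forecast of 30.0 kcal/mol for the barrier in free energy (harmonic, 1 atm) above the separated molecules at ωB97M-V/def2-TZVP//B3LYP-D3(BJ)/def2-SVP in the gas phase proved 3.6 kcal/mol too high. The passage from the two molecules to the ring carries a -34.2 kcal/mol reaction energy between the separate, relaxed molecules of the two sides, in free energy (harmonic, 1 atm) at ωB97M-V/def2-TZVP//B3LYP-D3(BJ)/def2-SVP in the gas phase.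

The optimised saddle point has a single imaginary frequency of 403i cm-1. Of the stretching of the two forming bonds in the imaginary mode, C9-C8 makes up 59%. Now the carbon-carbon bond: the product ring has a C9-C8 distance of 1.51 Å at the product end of the path, against a C9-C8 distance of 2.25 Å at the transition state. The forecast of 2.22 Å for C9-C8 proved 0.03 Å too short, which counts as a hit. For the carbon-oxygen bond the corresponding pair is an O3-C7 distance of 1.35 Å at the product end of the path and an O3-C7 distance of 2.01 Å at the transition state. The forecast of 2.30 Å for O3-C7 proved 0.29 Å too long. Lengths alone leave open how much bonding is present, and for that, the charges are IAO charges and the bond orders are of Wiberg's kind, in the IAO basis, at B3LYP-D3(BJ)/def2-SVP. On this scale, the bond order of C9-C8 at the transition state, 0.33, and that of O3-C7, 0.37, are about the same. Among the bonds that the two partners bring along, the saddle point has a bond order of 1.43 for C9-N4 at the transition state, a bond order of 2.36 for C8-C7 and a bond order of 1.21 for N4-O3. C9-C8 has covered 32% of the way to its product bond order, and O3-C7 has covered 33% of the way to its product bond order. On average the two forming bonds stand at 33% of their change in bond order. O3-C7 and C9-C8 are about equally far along at the transition state, and along the path C9-C8 and O3-C7 change together. The path runs in one stage. As for where the saddle point stands on that path, the blind forecast that the transition state would be central does not hold: the transition state is early.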